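The reaction as drawn is `c1ccc([N-:7][N+:2]#[CH:9])cc1.CC(=O)O[CH:8]=[CH2:1]>>CC(=O)O[C@H:8]1[CH:9]=[N:2][N:7](c2ccccc2)[CH2:1]1`. In the first partner, N7 bears a phenyl ring and is bonded to N2, and N2 is bonded in turn to C9, a carbon with one hydrogen and no other group. In the second partner, C8 bears the acetoxy group through its oxygen, and C1 is a bare methylene end.

The step drawn here, read from left to right, is a 1,3-dipolar cycloaddition of a nitrile imine to an alkene. The new bonds are C9-C8 and N7-C1. C8-C1 drops to a single bond, and C9-N2 drops to a double bond. The product `CC(=O)O[C@H:8]1[CH:9]=[N:2][N:7](c2ccccc2)[CH2:1]1` holds a ring of five atoms, with the acetoxy group on C8 and the phenyl ring on N7.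

From these structures the forecaster reasoned that the phenyl group on N7 should make the dipole only somewhat less reactive. It expected the main cost of the climb to lie in bending the linear dipole. The alkene was thought to add no large penalty of its own. For the overall energy the forecaster reasoned that two pi bonds would be traded for two sigma bonds. It expected the loss of the energetic dipole to make the step strongly downhill. Lost conjugation of the phenyl group should temper this slightly, it thought, but that premise is mistaken, as the phenyl stays conjugated with the lone pair of N7 in the product.

What remains open is how high the climb is, and from where it is counted. Throughout what follows, energies are given in electronic energy at ωB97M-V/def2-TZVP//B3LYP-D3(BJ)/def2-SVP in the gas phase and a barrier is counted from the separated molecules, unless something else is named. The calculation finds a 7.0 kcal/mol barrier above the separated molecules, in electronic energy at ωB97M-V/def2-TZVP//B3LYP-D3(BJ)/def2-SVP in the gas phase. For the height of this climb, the blind forecast of 11.0 kcal/mol for the barrier in electronic energy above the separated molecules at ωB97M-V/def2-TZVP//B3LYP-D3(BJ)/def2-SVP in the gas phase came out 4.0 kcal/mol too high.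

The two partners also form a complex, and this minimum at the reactant end of the path is a starting point of its own. The same saddle point then carries a 13.2 kcal/mol barrier above the complex of the two partners, in electronic energy at ωB97M-V/def2-TZVP//B3LYP-D3(BJ)/def2-SVP in the gas phase. Counted from the complex of the two partners the barrier in electronic energy at B3LYP-D3(BJ)/def2-SVP in the gas phase is 7.7 kcal/mol higher than counted from the separated molecules. Keep basis-set superposition in mind: with a double-zeta basis, partners that sit close use each other's basis functions, so the complex and the saddle point both come out a few kcal/mol too low relative to the separated molecules.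

The structures now stay as they are while the method changes. Level after level on the same structures (the saddle point and the minima on both sides, from B3LYP-D3(BJ)/def2-SVP), the barrier in electronic energy above the separated molecules in the gas phase reads 3.7 kcal/mol at B3LYP-D3(BJ)/def2-SVP, 5.0 kcal/mol at M06-2X/6-31G(d), 4.8 kcal/mol at PBE0-D3(BJ)/def2-TZVP, 8.9 kcal/mol at ωB97X-D/def2-TZVP and 7.0 kcal/mol at ωB97M-V/def2-TZVP. Set against the level of the geometry, in electronic energy in the gas phase, the change from B3LYP-D3(BJ)/def2-SVP to M06-2X/6-31G(d)//B3LYP-D3(BJ)/def2-SVP raises the barrier, counted from the separated molecules, by 1.3 kcal/mol. Likewise, in electronic energy in the gas phase, the change from B3LYP-D3(BJ)/def2-SVP to PBE0-D3(BJ)/def2-TZVP//B3LYP-D3(BJ)/def2-SVP raises the barrier, counted from the separated molecules, by 1.1 kcal/mol. In the third comparison, in electronic energy in the gas phase, the change from B3LYP-D3(BJ)/def2-SVP to ωB97X-D/def2-TZVP//B3LYP-D3(BJ)/def2-SVP raises the barrier, counted from the separated molecules, by 5.2 kcal/mol.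

The continuum models of the two solvents come last. Going from the gas phase to a conductor-like polarizable continuum model of toluene at B3LYP-D3(BJ)/def2-SVP, in electronic energy, raises the barrier, counted from the separated molecules, by 1.1 kcal/mol, and going from the gas phase to a conductor-like polarizable continuum model of acetonitrile at B3LYP-D3(BJ)/def2-SVP, in electronic energy, raises the barrier, counted from the separated molecules, by 2.0 kcal/mol. Going from the gas phase to the SMD (solvation model based on density) continuum model of toluene at B3LYP-D3(BJ)/def2-SVP, in electronic energy, moves the barrier, counted from the separated molecules, by 0.1 kcal/mol: the two values count as about the same, and going from the gas phase to the SMD (solvation model based on density) continuum model of acetonitrile at B3LYP-D3(BJ)/def2-SVP, in electronic energy, moves the barrier, counted from the separated molecules, by 0.9 kcal/mol: the two values count as about the same.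

The path ends at the ring. It has a reaction energy that comes to -62.0 kcal/mol between the minima at the two ends of the path, in electronic energy at ωB97M-V/def2-TZVP//B3LYP-D3(BJ)/def2-SVP in the gas phase. The step shows a reaction energy that comes to -68.2 kcal/mol between the separate, relaxed molecules of the two sides, in electronic energy at ωB97M-V/def2-TZVP//B3LYP-D3(BJ)/def2-SVP in the gas phase. The calculation also holds a reaction energy that comes to -55.5 kcal/mol between the minima at the two ends of the path, in electronic energy at B3LYP-D3(BJ)/def2-SVP in the gas phase. The blind forecast of -50.0 kcal/mol for the reaction energy in electronic energy between the separate, relaxed molecules of the two sides at ωB97M-V/def2-TZVP//B3LYP-D3(BJ)/def2-SVP in the gas phase came out 18.2 kcal/mol too high.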